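Stand with me at the reactant end of the path, and take the step as drawn: `C[S@:3](=[O:5])[C@:6](C)(c1ccc(C(F)(F)F)cc1)[CH3:7]>>C[S:3][OH:5].C[C:6](c1ccc(C(F)(F)F)cc1)=[CH2:7]`. The step drawn here, read from left to right, is a sulfoxide syn elimination.

Now read the left side atom by atom. S3 carries a methyl group, is double-bonded to O5 and is joined to C6. C6 is a quaternary carbon: it holds S3, a methyl group, C7 and a benzene ring, and that ring bears a trifluoromethyl group para to C6. C7 is a methyl carbon too, and H7 is one of its three hydrogens.

Now the right side. Which hydrogen has moved? H7, from C7 to O5, the oxygen on S3. So H7-O5 forms and H7-C7 breaks. What does the sulfur lose? Its link to the carbon skeleton: C6-S3 breaks as well, so one molecule becomes two. One of them holds the methyl group on S3, with S3-O5 dropping to a single bond and O5 joined to the former H7. The other holds C6 and C7, and C7-C6 rises to a double bond; the aryl ring and the remaining methyl group stay on C6. Count them up and you have one bond that forms and two that break.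

For what comes next, energies are given in electronic energy at B3LYP-D3(BJ)/def2-SVP in the gas phase, unless something else is named, and a barrier is counted from the minimum at the reactant end of the path. As for the bonds, charges are IAO charges and bond orders are Wiberg bond orders in the IAO basis.

Take the three bonds H7-O5, H7-C7 and C6-S3, and read them at the foot of the stretch. Once 2% of the stretch of the path in which the bonds change lies behind, the electronic energy at B3LYP-D3(BJ)/def2-SVP in the gas phase has come to 4.5 kcal/mol above the minimum at the reactant end of the path; H7-O5 measures 2.03 Å (bond order 0.05), H7-C7 measures 1.11 Å (0.90), C6-S3 measures 2.06 Å (0.70).

Where on this path does the transition state lie? The transition state lies at 64% of the stretch of the path in which the bonds change. And how high does that place stand? The climb comes out as a barrier of 17.8 kcal/mol at B3LYP-D3(BJ)/def2-SVP in the gas phase, in electronic energy, above the minimum at the reactant end of the path. Beside it stands a barrier of 32.1 kcal/mol at ωB97M-V/def2-TZVP//B3LYP-D3(BJ)/def2-SVP in the gas phase, in electronic energy, above the minimum at the reactant end of the path.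

Now think about H7, passed from C7 to O5. Do its two bonds change together or one after the other? Along the path H7-C7 and H7-O5 change together. And at the transition state, which of the two has come further? At the transition state, H7-C7 and H7-O5 are about equally far along. How far have all three bonds come there? At the transition state the three forming and breaking bonds stand, on average, at 51% of their change in bond order; under 40% counts as early and over 60% as late, so it is central; the per cent of the stretch measures something else, the place on the way. Along the path the bonds change in one stage.

Look once more at H7, O5 and S3. Once 99% of the stretch of the path in which the bonds change lies behind, the electronic energy at B3LYP-D3(BJ)/def2-SVP in the gas phase has come to 4.6 kcal/mol above the minimum at the reactant end of the path; H7-O5 measures 0.99 Å (bond order 0.78), H7-C7 measures 1.85 Å (0.09), C6-S3 measures 2.84 Å (0.06).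

The point at 99% of that stretch is not the path's end: its energy stands 4.3 kcal/mol above the minimum at the product end of the path. For the step as drawn, the calculation gives a 0.3 kcal/mol reaction energy at B3LYP-D3(BJ)/def2-SVP in the gas phase, in electronic energy, between the minima at the two ends of the path. Oxidised sulfur needs a larger basis than def2-SVP. This step's reaction energy is better taken from ωB97M-V/def2-TZVP, which on the same geometries gives +9.6 kcal/mol.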